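The trifluoromethyl member: `FC(F)(F)[C:1]([CH:9]=[C:8]=[O:5])=[O:3].[CH2:2]=[O:6]>>FC(F)(F)[C:1]1=[CH:9][C:8](=[O:5])[O:6][CH2:2][O:3]1`. The fluoro member: `F[C:1]([CH:9]=[C:8]=[O:5])=[O:3].[CH2:2]=[O:6]>>F[C:1]1=[CH:9][C:8](=[O:5])[O:6][CH2:2][O:3]1`. The two reactions shown share their class: either one, taken from left to right as drawn, is a [4+2] cycloaddition of an alpha-oxoketene with a carbonyl compound to a 1,3-dioxin-4-one.

Same in both: the partner on the left-hand side, `[CH2:2]=[O:6]`, with C2 double-bonded to O6, and the chain of the alpha-oxoketene, where O3 is double-bonded to C1, C1 is single-bonded to C9, C9 is double-bonded to C8, and C8 is double-bonded to O5. The right-hand side of each reaction is one molecule, a six-membered ring of C1, C9, C8, O6, C2 and O3, with O5 outside it on C8: `FC(F)(F)[C:1]1=[CH:9][C:8](=[O:5])[O:6][CH2:2][O:3]1` for the trifluoromethyl member, `F[C:1]1=[CH:9][C:8](=[O:5])[O:6][CH2:2][O:3]1` for the fluoro member. New on the right: O3-C2 forms and C8-O6 forms, and these two bonds close the ring. O3-C1 drops to a single bond. C9-C8 drops to a single bond. C2-O6 drops to a single bond. C1-C9 rises to a double bond. Now the one group that changes, on C1: in the trifluoromethyl member the group's carbon is bonded to C1, in the fluoro member a fluorine atom is. On the left-hand side C1 is the carbonyl carbon; on the right-hand side it is a ring carbon. Either way the group stands directly on an atom whose bonds change. C1 is an end of neither new bond; its neighbour O3 is an end of O3-C2.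

Reaction energies are ranked with their signs, the more negative being the lower, and not ranked at 1.0 kcal/mol or less apart; the structures of reactants and products were optimised once, in the gas phase, and both media use them; neither the kind of energy nor the level changes: each number is an electronic reaction energy at B3LYP-D3(BJ)/def2-SVP; a reaction energy is, for both members, the difference between the separate, relaxed molecules of the two sides, left-hand side subtracted from right-hand side. The reaction energies in the gas phase are -35.2 kcal/mol (the trifluoromethyl member) and -23.0 kcal/mol (the fluoro member): a difference of 12.2 kcal/mol, and the trifluoromethyl member lies lower. The trifluoromethyl member has a reaction energy of -34.6 kcal/mol in a conductor-like polarizable continuum model of toluene, the fluoro member one of -22.5 kcal/mol: the trifluoromethyl member is lower in reaction energy by 12.1 kcal/mol. On paper, the fluoro member's reaction forwards and the trifluoromethyl member's backwards add up to an exchange, whose energy is the fluoro member's reaction energy less the trifluoromethyl member's. From the gas phase to the conductor-like model of toluene, +0.6 kcal/mol is the shift of the trifluoromethyl member's reaction energy and +0.5 kcal/mol that of the fluoro member's; the difference reads +12.2 kcal/mol in the gas phase and +12.1 kcal/mol in the conductor-like model of toluene and so changes by 0.1 kcal/mol. In this class, where 824 pairs of 468 reactions are counted, a reaction energy shifts by 0.9 kcal/mol in the median, a difference by 0.3 kcal/mol (sizes only); eight in ten differences change by 0.6 kcal/mol at most; a lower member can be named in the gas phase in 551 pairs: in the conductor-like model of toluene the same member is lower in 524, the other in none, and the call is too close in 27; this pair is part of that count. If a further pair from the class is to be judged, take the difference in the conductor-like model of toluene to be its value in the gas phase: within 0.6 kcal/mol of that value eight times out of ten; in 524 of the 551 ranked pairs the lower member stays the same; for a single reaction energy the median shift is 0.9 kcal/mol, two times the difference's 0.3 kcal/mol or more; the accuracy of the continuum model is not what these counts test. This pair's own difference changes by 0.1 kcal/mol between the two settings, within the rule's 0.6 kcal/mol; the ranking is the same both times: the trifluoromethyl member lies lower in the gas phase and in the conductor-like model of toluene.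

How often such an estimate holds was counted on some computed cases of the class; for further cases it may hold less often.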